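`C[C@@:8]1(c2cccc(Cl)c2)[CH2:7][C:5](=O)[O:2]1`

A: Start at C8, a carbon with four different neighbours: a methyl group, a meta-chlorophenyl group, the oxygen O2 and the methylene carbon C7.

B: And next to C7?

A: Beyond C7 stands C5, a carbonyl carbon, which holds its own doubly bonded oxygen and is also joined to O2.

B: What is the reactant as a whole, then?

A: A cyclic ester, `C[C@@]1(c2cccc(Cl)c2)CC(=O)O1`. Its ring holds four atoms, three carbons and one oxygen.

B: And the step?

A: As drawn, it is `C[C@@:8]1(c2cccc(Cl)c2)[CH2:7][C:5](=O)[O:2]1>>C[C:8](c1cccc(Cl)c1)=[CH2:7].O=[C:5]=[O:2]`. On the right stand the alkene `C=C(C)c1cccc(Cl)c1` and carbon dioxide `O=C=O`.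

B: Which bonds have to go to get there?

A: C7-C5 breaks and C8-O2 breaks. These two bonds share no atom, so the ring falls into two pieces, and no new pair of atoms becomes bonded.

B: What becomes of the two ring bonds that remain?

A: C7-C8 rises to a double bond, the one in the alkene. O2-C5 rises to a double bond as well. The oxygen doubly bonded to C5 stays so and ends up as the other oxygen of carbon dioxide.

B: And the groups on C8?

A: The methyl group and the meta-chlorophenyl group stay as they are, and neither takes part in a bond that changes. The stereocentre at C8 is lost in the alkene.

B: How high is the barrier for this step?

A: Energies are electronic, at B3LYP-D3(BJ)/def2-SVP; the barrier is counted from the minimum at the reactant end of the path; each number in a solvent rests on single points at the gas-phase geometries and is set against the gas phase; 0.5 kcal/mol or less counts as about the same.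

B: For this loss of carbon dioxide, the calculation finds a barrier of 31.5 kcal/mol in the gas phase.

A: With the conductor-like model, acetonitrile lowers the barrier by 6.2 kcal/mol; toluene lowers it by 3.2 kcal/mol.

B: With SMD, acetonitrile lowers the barrier by 5.6 kcal/mol; toluene lowers it by 2.7 kcal/mol.

A: Between the conductor-like model and SMD the barrier differs most for acetonitrile: by 0.6 kcal/mol, SMD's being the higher.

B: Charges are IAO charges.

A: The labelled atoms are C8, the carbon bearing the methyl and meta-chlorophenyl groups, C7, the methylene carbon, C5, the carbonyl carbon, and O2, the ring oxygen of the reactant as drawn; at them C7-C5 and C8-O2 break, while C7-C8 and O2-C5 each rise to a double bond.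

B: Signs aside, the labelled atoms bear 0.23 e more charge at the transition state than at the reactant end of the path.

A: In every 100 steps computed alike whose labelled atoms bear over 0.10 e more charge, signs aside, at the transition state, acetonitrile in the conductor-like model lowers the barrier in 64, raises it in 16 and leaves it about the same in 20: this step belongs to the 64 with the lower barrier; in SMD acetonitrile lowers this step's barrier.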